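Let us write the step on the board and read it slowly: `O[C:4](O)(O)[C:9](O)(O)[CH2:5][OH:7]>>O[C:4](O)(O)[CH2:5][C:9](O)(O)[OH:7]`. On the left, C4 carries three hydroxyl groups and is bonded to C9. C9 carries two hydroxyl groups of its own and is bonded in turn to the methylene carbon C5, and C5 bears one hydroxyl group, through O7. That makes a chain of three carbons with six hydroxyl groups on it. On the right the same three carbons stand in a new sequence: the methylene carbon C5 is in the middle, with C4 on one side and C9 on the other, and O7 now stands on C9, which carries three hydroxyl groups just as C4 does. The link between the methylene carbon and C9 is there on both sides of the arrow.

Comparing the two sides, C4-C5 forms and C9-O7 forms, while C4-C9 breaks and C5-O7 breaks. So two bonds form and two break, and the carbon C4 and the oxygen O7 trade places. In the calculation the reacting atoms form a ring of four atoms at the transition state: C4, C9, C5 and O7.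

For what comes next, energies are given in electronic energy at B3LYP-D3(BJ)/def2-SVP in the gas phase, unless something else is named, and a barrier is counted from the minimum at the reactant end of the path. Also, the bond orders are of Wiberg's kind, in the IAO basis.

Now we walk along the path. The bonds to watch at our next point are C4-C9 and C5-O7, the two that break. At 26% of the stretch of the path in which the bonds change the electronic energy at B3LYP-D3(BJ)/def2-SVP in the gas phase is 59.3 kcal/mol above the minimum at the reactant end of the path, with C4-C5 at 2.54 Å (bond order 0.03), C9-O7 at 2.32 Å (0.04), C4-C9 at 2.22 Å (0.52), C5-O7 at 1.42 Å (0.94).

Where does the transition state lie? The transition state lies at 52% of the stretch of the path in which the bonds change. The climb to it comes out in the calculation as a barrier of 93.3 kcal/mol in electronic energy above the minimum at the reactant end of the path at B3LYP-D3(BJ)/def2-SVP in the gas phase. Beside it stands a barrier of 98.0 kcal/mol in electronic energy above the minimum at the reactant end of the path at ωB97M-V/def2-TZVP//B3LYP-D3(BJ)/def2-SVP in the gas phase.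

How far have the four bonds come, on the whole, at that saddle point? Judged by how far the bond changes have come at the transition state, 48% on average (under 40% early, over 60% late), the transition state is central; the per cent of the stretch says where it lies on the way, which is another measure. The path runs in one stage.

Do the bonds change together or one after the other? Along the path C4-C9 changes before C4-C5, and along the path C4-C9 changes before C9-O7.

Where on the way is each bond half changed? C4-C9 is half changed at 32% of the stretch of the path in which the bonds change, and C5-O7 is half changed at 50% of that stretch. For the two bonds that form, C4-C5 is half changed at 58% of that stretch, and C9-O7 is half changed at 71% of that stretch.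

Now we turn to C4-C5 and C9-O7, the two bonds that form. At 100% of the stretch of the path in which the bonds change the electronic energy at B3LYP-D3(BJ)/def2-SVP in the gas phase is 11.5 kcal/mol above the minimum at the reactant end of the path, with C4-C5 at 1.54 Å (bond order 0.94), C9-O7 at 1.68 Å (0.78), C4-C9 at 2.58 Å (0.00), C5-O7 at 2.34 Å (0.02).

At 100% of that stretch the path is not yet at its end: the energy there lies 33.1 kcal/mol above the minimum at the product end of the path. For the whole step the calculation gives a -21.6 kcal/mol reaction energy in electronic energy between the minima at the two ends of the path at B3LYP-D3(BJ)/def2-SVP in the gas phase.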